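At the reactant end of the path nothing has started to change, and the drawing to keep in view is `CCOc1ccccc1-[n:9]1[n:3][n:8][c:2](C)[n:4]1>>CCOc1ccccc1[N-:9][N+:4]#[C:2]C.[N:3]#[N:8]`. The step drawn here, read from left to right, is a loss of dinitrogen from a 2,5-disubstituted tetrazole to a nitrile imine.

The left side is a single molecule, `CCOc1ccccc1-[n:9]1[n:3][n:8][c:2](C)[n:4]1`. Its central ring has five atoms, four nitrogens and one carbon. Going round that ring from the nitrogen that carries the benzene ring, the order is N9, N3, N8, C2, N4, and then back to N9. N9 bears the benzene ring directly, and that benzene ring carries an ethoxy group on the carbon next to the one joined to N9. C2 bears a methyl group. N3, N8 and N4 bear nothing at all. The two substituents of the tetrazole stand on N9 and C2, N4 is the ring atom between them, and N3 and N8 make up the other side of the ring.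

Now the changes, read off the drawing. Two ring bonds break, C2-N8 and N9-N3. Those two lie on either side of the N3 and N8 pair. That pair comes away from the ring as `[N:3]#[N:8]`, the dinitrogen on the right, with N3-N8 drawn as a triple bond. The three remaining ring atoms, N9, N4 and C2, stay joined in an open chain with N4 in the middle. That chain is the heart of the other product, `CCOc1ccccc1[N-:9][N+:4]#[C:2]C`. There C2-N4 is drawn as a triple bond, N4 carries a formal positive charge and N9 a formal negative charge. The benzene ring with its ethoxy group stays on N9, and the methyl group stays on C2. No two atoms that start apart end up joined: besides the two ring bonds lost, the bonds that change, C2-N4 and N3-N8, lie between atoms that were neighbours in the ring all along. One molecule goes in, two come out, and the ring is gone.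

At B3LYP-D3(BJ)/def2-SVP in the gas phase: electronic energies, counted from the minimum at the reactant end of the path; a bond's progress is the share made of its change in Wiberg bond order between the path's two ends. The step has a barrier of 37.0 kcal/mol and a reaction energy of +17.1 kcal/mol. At the saddle point C2-N8 measures 1.78 Å (bond order 0.54) and N9-N3 measures 2.18 Å (bond order 0.31). 68%: so far, on the mean, the two breaking bonds have come at the saddle point; over 74 steps of the class, computed alike, the median is 68%, and the middle eight tenths run from 67% to 71%: this step lies at that median. Up to a reaction energy of +20.4 kcal/mol, their median, these steps make up the less uphill half, with saddle points at a median of 68%; the other half at 69%: within a point of each other: in this class the two halves do not part; this step is of the less uphill half. Three classes, computed alike and ordered by their median reaction energies, each with that median and, behind it, the median of how far the bonds have come at its saddle points: 65 steps of the kind a loss of carbon dioxide from a dioxazolone to an isocyanate (the Lossen type): -46.0 kcal/mol, 45%; 165 steps of the kind a hetero-Diels-Alder reaction of a heterodiene with an alkene: -29.0 kcal/mol, 35%; this step's own class, 74 steps: +20.4 kcal/mol, 68%. Within 3 points of the median of this step's class: there lie eight of ten or more of its steps, and so much a next step of the class has to allow for.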